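Which groups sit on or next to the reacting atoms of this diazo ketone, `O=[C:1]([CH:7]=[N+:4]=[N-:5])[CH2:2]Cc1ccc(C(F)(F)F)cc1`? C1 is a carbonyl carbon: it bears the oxygen and has two carbon neighbours, C7 and C2. C7 is the diazo carbon, with one hydrogen, a bond to C1 and the chain of N4 and N5. N4 carries the formal positive charge and N5 the formal negative charge. C2 is a methylene group, and a second methylene group joins it to a benzene ring whose trifluoromethyl group stands para to the chain.

What does the reaction make of this one molecule? As drawn, it reads `O=[C:1]([CH:7]=[N+:4]=[N-:5])[CH2:2]Cc1ccc(C(F)(F)F)cc1>>[N:5]#[N:4].O=[C:1]=[CH:7][CH2:2]Cc1ccc(C(F)(F)F)cc1`, with one molecule on the left and two on the right.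

The step drawn here, read from left to right, is a Wolff rearrangement.

Which bonds break and which form? Two bonds break, C2-C1 and C7-N4. One bond forms, C2-C7.

Which bonds change their order? C1-C7 rises to a double bond. N4-N5 rises to a triple bond.

What is new in the products? N4 and N5 make up dinitrogen, `N#N`, and both formal charges are gone. The other product is the ketene `O=[C:1]=[CH:7][CH2:2]Cc1ccc(C(F)(F)F)cc1`. In it, C7 bears C2 where the nitrogen chain stood, and it keeps its hydrogen. C1 now has two neighbours, the oxygen and C7, with a double bond to each.

What stays as drawn? The second methylene group, the benzene ring and the trifluoromethyl group appear unchanged on both sides of the reaction.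

B3LYP-D3(BJ)/def2-SVP for energies, geometries and harmonic frequencies alike, an ideal gas at 298.15 K and 1 atm; in this class one molecule passes through the saddle point, and barriers count from the reactant at its lowest located minimum. The Gibbs free energy of activation is the electronic barrier plus the changes in zero-point energy and thermal enthalpy, plus the entropy term, which is minus the temperature times the change in entropy. This reaction's barrier: 43.6 kcal/mol in electronic energy, 38.5 kcal/mol in free energy; the correction is -5.1 kcal/mol. By itself the entropy term is -2.2 kcal/mol: on one molecule's way to the saddle point, translation and nearly all rotation stay as they were. In the 104 reactions counted for this class the median correction is -4.9 kcal/mol, four in five from -5.6 kcal/mol to -3.6 kcal/mol; here it lies inside that range. A margin of 1.3 kcal/mol around the electronic barrier less 4.9 kcal/mol took in at least four in five of these reactions: keep it for a further reaction. What the median correction gives here, 38.7 kcal/mol, misses the computed 38.5 kcal/mol by 0.2 kcal/mol: inside the margin. B3LYP-D3(BJ)/def2-SVP puts this step's electronic barrier too high: on the same geometries ωB97M-V/def2-TZVP gives 33.1 kcal/mol.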